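Student: In `COC(=O)[C:9]1=[C:10](C(F)F)[C@@H:7]2[CH:1]=[CH:6][C@H:3]1[CH2:5][CH2:2]2>>COC(=O)[c:9]1[c:10](C(F)F)[cH:7][cH:1][cH:6][cH:3]1.[CH2:5]=[CH2:2]`, which bonds change, and how far does the barrier depend on the kind of calculation?

Tutor: C7-C2 and C3-C5 are the two bonds that have to break as `COC(=O)C1=C(C(F)F)[C@@H]2C=C[C@H]1CC2` gives `COC(=O)c1ccccc1C(F)F` and `C=C`. As drawn, from left to right, this step is a retro-Diels-Alder loss of an alkene from a bicyclooctadiene to an arene.

Look at the reactant now. It has two bridgehead carbons, C7 and C3, each bearing one hydrogen, and three bridges run between them. One bridge is C10-C9, drawn as a double bond, with C10 joined to C7 and C9 joined to C3. C9 bears the methyl ester group and C10 bears the difluoromethyl group. A second bridge is C1-C6, also drawn as a double bond, with C1 joined to C7 and C6 joined to C3; each of these two carbons bears one hydrogen. The third bridge is saturated: C2 and C5 are methylene carbons, with C2 joined to C7 and C5 joined to C3. Any two bridges make a six-membered ring with the bridgeheads, so the reactant holds three such rings.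

When C7-C2 and C3-C5 break, the bridge of C2 and C5 leaves as a separate molecule, ethylene, and C5-C2 rises to a double bond. No new bond joins two atoms that were unbonded in the reactant. C7-C10, C7-C1, C9-C3 and C3-C6, drawn single in the reactant, gain double-bond character. C10-C9 and C6-C1, drawn double in the reactant, become ring bonds of the same kind as those four. What is new in the other product is a benzene ring of C9, C10, C7, C1, C6 and C3, with the ester group and the difluoromethyl group on neighbouring atoms and one hydrogen on each of the other four.

On geometries from B3LYP-D3(BJ)/def2-SVP throughout: electronic energies in the gas phase, with barriers from the reactant at its lowest located minimum. The barrier of this step: 33.2 kcal/mol at M06-2X/def2-TZVP; 36.4 kcal/mol at ωB97M-V/def2-TZVP; the move, +3.2 kcal/mol. The class's own record, 112 steps computed alike: a median move of +3.2 kcal/mol, eight of ten from +2.9 kcal/mol to +3.5 kcal/mol: this step lies inside that span. Add the class's median to a barrier at M06-2X/def2-TZVP: in eight of ten or more of these steps the sum lay within 0.3 kcal/mol of the barrier at ωB97M-V/def2-TZVP; on a next step of the class allow for as much. For this step too the sum came within the allowance: 36.4 kcal/mol, 0.0 kcal/mol from its barrier at ωB97M-V/def2-TZVP; taken as it is, the barrier at M06-2X/def2-TZVP misses that at ωB97M-V/def2-TZVP by 3.2 kcal/mol; this step is itself among the 112 steps counted.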